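In `CO[C:3](=O)[CH:7]=[O:5]>>CO[C:3](=O)[O+:5]=[CH-:7]`, the reacting atoms sit at the centre of methyl glyoxylate: C7 is the aldehyde carbon, with one hydrogen and a double bond to O5, and its neighbour C3 is the ester carbonyl carbon, with a carbonyl oxygen of its own and a methoxy group. The steps classed with this one are steps that start from one molecule, taken from two public data sets and computed anew; they share one pattern of bonds with it: a carbon-oxygen bond forms and a carbon-carbon bond breaks. The class takes in which changing bonds share an atom and leaves out all else in a structure; in size the members go up to 9 non-hydrogen atoms. The reactant is a neutral molecule in which two carbonyl groups are joined directly through the C3-C7 bond, and no atom carries a formal charge. O5 is bonded to C7 alone, and C3 and O5 are both attached to C7, one on either side of it. In the step, the C3-O5 bond forms between the ester carbon and the aldehyde oxygen, and the C3-C7 bond breaks. Both of these bonds have C3 at one end. At the saddle point, C3, O5 and C7 form a ring of three atoms. The product, `[CH-:7]=[O+:5][C:3](=O)OC`, has a new connectivity, with O5 standing between C3 and C7. C3 now bears the methoxy group, its carbonyl oxygen and O5. O5, bonded to both carbons, carries a formal positive charge, and C7, bearing its hydrogen and O5, carries a formal negative charge. The two barriers told here count from the minimum at the reactant end of the path; in this class one molecule passes through the saddle point; all at B3LYP-D3(BJ)/def2-SVP, geometries and harmonic frequencies too, as an ideal gas at 298.15 K and 1 atm. Zero-point energy, thermal enthalpy and entropy all change on the way up; the first two changes, and minus the temperature times the third, make the electronic barrier a free energy of activation. This step's barrier: 78.3 kcal/mol in electronic energy, 76.6 kcal/mol in free energy; the correction is -1.7 kcal/mol. -2.0 kcal/mol is the median correction over 44 of the class's steps, and -2.9 kcal/mol to -1.0 kcal/mol holds four in five of them; the step told here lies inside that range. To estimate a further step of this class, take 2.0 kcal/mol off its electronic barrier and expect to be within 1.0 kcal/mol, as for at least four in five counted steps. Here: 78.3 kcal/mol less 2.0 kcal/mol leaves 76.3 kcal/mol, against 76.6 kcal/mol computed: 0.3 kcal/mol apart, inside the margin.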